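`FC(F)(F)[C:4]#[N+:2][O-:1].COC(=O)[C:6]1=[CH:5]CCC1=O`

Two bonds have to be made in this reaction: C4-C5 forms and O1-C6 forms, and no bond breaks. In the same step, C4-N2 drops to a double bond and C5-C6 drops to a single bond.

The first molecule is the nitrile oxide `[O-:1][N+:2]#[C:4]C(F)(F)F`, a chain of three heavy atoms, C4, N2 and O1. C4 is triply bonded to N2, which carries a formal positive charge, and O1, singly bonded to N2, carries a formal negative charge. C4 bears a trifluoromethyl group, the only substituent on the chain.

The second molecule, `COC(=O)[C:6]1=[CH:5]CCC1=O`, is a cyclopentenone. Its five-membered carbon ring consists of C6, C5, two methylene carbons and a ketone carbon, and its ring double bond joins C5 to C6. C6 stands beside the ketone carbon and carries a methyl ester group. C5 carries one hydrogen and is joined to a ring methylene. Both carbonyl groups are therefore attached to C6, and neither is attached to C5.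

At the transition state, the reacting atoms form a ring of five atoms, and a carbonyl group conjugated with the reacting C5-C6 double bond is s-cis to that bond.

The product, `COC(=O)[C@@:6]12[O:1][N:2]=[C:4](C(F)(F)F)[C@@H:5]1CCC2=O`, is bicyclic. A new five-membered ring of O1, N2, C4, C5 and C6 is fused to the original carbon ring, and the two rings share C5 and C6. The formal charges of the nitrile oxide are gone from the drawn product. The trifluoromethyl group remains on C4, which is now a ring carbon. C6 is quaternary: it holds the methyl ester group, the ketone carbon, C5 and O1. C5 keeps its hydrogen and its ring methylene neighbour, and both C5 and C6 are drawn with a defined configuration.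

For this reaction's class there is a card, counted over 31 reactions that we computed ourselves; as drawn, each is a 1,3-dipolar cycloaddition of a nitrile oxide to an alkene, and each has a path that joins its two ends; all of them pair a nitrile oxide with a cyclic enone, come from parent structures in which the group on the nitrile oxide's carbon and the group on the double-bond carbon beside the carbonyl carbon of the cyclopentenone are varied, and have 13 to 17 non-hydrogen atoms in all. At ωB97M-V/def2-TZVP//B3LYP-D3(BJ)/def2-SVP in the gas phase, all energies are electronic; a barrier counts from the separated molecules. Eight of ten barriers of the card lie between 7.8 kcal/mol and 14.8 kcal/mol; the median is 11.9 kcal/mol. The card's test on itself: each member is left out in turn and given the median of the others; the mean absolute error is 2.2 kcal/mol, and 58% of the estimates lie within two kcal/mol. Made without this reaction, the estimate is 11.9 kcal/mol. Its calculated barrier is 10.8 kcal/mol. This barrier lies inside the span in which eight of ten of the card's barriers lie. The estimate came out 1.1 kcal/mol too high, a miss smaller than the card's mean error of 2.2 kcal/mol. At the saddle point, for C4-C5 the card's middle eight tenths run from 2.10 Å to 2.29 Å, the card's estimate is 2.20 Å, the calculated length 2.10 Å; for O1-C6 the card's middle eight tenths run from 2.11 Å to 2.58 Å, the card's estimate is 2.36 Å, the calculated length 2.51 Å. Judged by how far the bond changes have come, the transition state is early.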